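A forecaster looking at these two structures would think first of how sharply polarized their electronic demand should be. The reaction as drawn is `CC(=O)O/[CH:5]=[CH:6]/[CH:1]=[CH2:2].O=[N+]([O-])[C:4]#[C:3]C(F)(F)F>>CC(=O)O[C@H:5]1[CH:6]=[CH:1][CH2:2][C:3](C(F)(F)F)=[C:4]1[N+](=O)[O-]`. As drawn, from left to right, this step is a Diels-Alder reaction with an alkyne as the dienophile. Partner A is `[CH2:2]=[CH:1]/[CH:6]=[CH:5]/OC(C)=O`, which bears C1, C2, C5 and C6, and partner B is `O=[N+]([O-])[C:4]#[C:3]C(F)(F)F`, which bears C3 and C4. Two bonds form, C2-C3 and C5-C4, and they close a ring of six atoms. The acetoxy group stands on C5, the nitro group on C4 and the trifluoromethyl group on C3.

The forecaster reasoned that the acetoxy oxygen should donate a lone pair into the diene. It reasoned that the far terminus, C2, should then be the most nucleophilic site. The forecaster argued that the nitro group on C4 should make C3 the most electrophilic carbon of partner B, and that the trifluoromethyl group would add further activation. The best match would then be C2 with C3. The forecaster expected C2-C3 to be clearly the shorter of the two forming distances at the saddle point, and expected C5-C4 to trail it. The forecaster judged that the electronic part of the barrier should be low, since both partners looked heavily activated in complementary directions. It reasoned that the free energy cost would come chiefly from bringing two molecules together. The forecaster expected a strongly exothermic step, and that should place the transition state early.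

The calculation can now be taken up in turn. Here the level is ωB97M-V/def2-TZVP//B3LYP-D3(BJ)/def2-SVP in the gas phase, energies are told in free energy (harmonic, 1 M) and a barrier is measured from the separated molecules, save where something else is named. For the separated molecules, it places the HOMO of partner A at -6.2 eV at B3LYP-D3(BJ)/def2-SVP and the LUMO of partner B at -3.7 eV at B3LYP-D3(BJ)/def2-SVP. The gap from the HOMO of partner A to the LUMO of partner B at B3LYP-D3(BJ)/def2-SVP, 2.5 eV, is smaller than the gap from the HOMO of partner B to the LUMO of partner A at B3LYP-D3(BJ)/def2-SVP, 7.8 eV.

The saddle point of this step has a single imaginary frequency of 239i cm-1, and the path runs in one stage. Its reacting atoms form a ring of six atoms. The bond that joins the methylene end of the diene to the carbon bearing the trifluoromethyl group comes first into view: the optimised structure has a C2-C3 distance of 2.25 Å at the transition state. The forecast of 2.15 Å for C2-C3 is 0.10 Å shorter than the calculated value and counts as a hit. The opposite side of the ring joins the two carbons bearing the acetoxy and nitro groups, and there the saddle point shows a C5-C4 distance of 2.66 Å. The forecast of 2.60 Å for C5-C4 is 0.06 Å shorter than the calculated value and counts as a hit. Beyond the saddle point, the path brings a C2-C3 distance of 1.50 Å at the product end of the path and a C5-C4 distance of 1.50 Å.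

Bond orders come next, and the charges are IAO charges and the bond orders are of Wiberg's kind, in the IAO basis, at B3LYP-D3(BJ)/def2-SVP. The bond order of C2-C3 at the transition state, 0.28, is larger than that of C5-C4, 0.11. In terms of progress, C2-C3 has made 27% of its change in bond order at the transition state, and C5-C4 has made 10% of its change in bond order. The two forming bonds have made 18% of their change in bond order on average. Within the diene unit the structure carries a bond order of 1.28 for C1-C6, a bond order of 1.57 for C2-C1 and a bond order of 1.57 for C6-C5. The alkyne unit has a bond order of 2.43 for C3-C4. The motion across the saddle point adds one further view: of the stretching of the two forming bonds in the imaginary mode, C2-C3 makes up 87%. Along the path C5-C4 lags behind C2-C3, with a synchronicity of 0.56 at the transition state.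

Where the saddle point stands on the path is the next question. The blind forecast that the transition state would be early holds: the saddle point is early.

There remain the energies of the step. For the whole reaction, the calculation arrives at a reaction energy that comes to -66.0 kcal/mol between the separate, relaxed molecules of the two sides, in free energy (harmonic, 1 M) at ωB97M-V/def2-TZVP//B3LYP-D3(BJ)/def2-SVP in the gas phase. For the climb to the saddle point, it gives a barrier of 19.6 kcal/mol above the separated molecules, in free energy (harmonic, 1 M) at ωB97M-V/def2-TZVP//B3LYP-D3(BJ)/def2-SVP in the gas phase. The blind forecast of 21.0 kcal/mol for the barrier in free energy (harmonic, 1 M) above the separated molecules at ωB97M-V/def2-TZVP//B3LYP-D3(BJ)/def2-SVP in the gas phase lies 1.4 kcal/mol over the calculated value and counts as a hit.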